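The question is how high the barrier is and what the transition state looks like in the step `[H]/[N:2]=[C:7](C)\N=[C:6](\C)[CH:3](C)[NH2:8]>>[H]/[N:8]=[CH:3]\C.C[C:7]1([NH2:2])N=[C:6]1C`.

The forecaster could see the structures, the list of bonds that change, the level and the medium; it could see no number of the calculation. The structures read as follows. In the reactant, N8 is an amine nitrogen on C3, which also bears a methyl group and is bonded to C6. C6 carries a methyl group and is doubly bonded to a central nitrogen, and that nitrogen is bonded to C7. C7 carries the third methyl group and is doubly bonded to N2, which bears a hydrogen. On the product side the chain has come apart into two molecules. One is a small imine in which C3 and N8 share a double bond. The other is a three-membered ring made of C6, C7 and the central nitrogen, with an amino group on C7 and a carbon-nitrogen double bond in the ring. Two bonds form, C6-C7 and N2-H8, and two break, C3-C6 and N8-H8. C3-N8 rises to a double bond and C7-N2 drops to a single bond. The reacting atoms H8, N2, C7, C6, C3 and N8 form a ring of six atoms at the transition state.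

The forecaster reasoned that the step would have to pay for a three-membered ring with a double bond inside it. It judged the exchange of bonds to be strongly uphill, and it concluded that the transition state should resemble the products. The forecaster expected C3-C6 to be largely broken there, with C6-C7 well advanced and H8 mostly delivered to N2. The forecaster thought that the price of the ring and the lost conjugation would push the barrier well above that of an ordinary retro-ene reaction. From this the forecaster inferred one value for the barrier and one each for the forming C6-C7 distance and the breaking N8-H8 distance, and it concluded that the transition state would be late.

The calculation starts with the energy. What follows is electronic energy at ωB97M-V/def2-TZVP on geometries from B3LYP-D3(BJ)/def2-SVP in the gas phase wherever nothing else is named, with each barrier counted from the minimum at the reactant end of the path. How high is the barrier? With the saddle point and the minima on both sides kept as optimised at B3LYP-D3(BJ)/def2-SVP, the barrier in electronic energy above the minimum at the reactant end of the path in the gas phase comes to 74.1 kcal/mol at B3LYP-D3(BJ)/def2-SVP, 79.5 kcal/mol at M06-2X/def2-TZVP and 79.9 kcal/mol at ωB97M-V/def2-TZVP. The blind forecast of 55.0 kcal/mol for the barrier in electronic energy above the minimum at the reactant end of the path at ωB97M-V/def2-TZVP//B3LYP-D3(BJ)/def2-SVP in the gas phase was 24.9 kcal/mol too low. The two ends of the path are separated by a 39.1 kcal/mol reaction energy in electronic energy between the minima at the two ends of the path at ωB97M-V/def2-TZVP//B3LYP-D3(BJ)/def2-SVP in the gas phase.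

Next comes the structure of the saddle point, which has a single imaginary frequency of 909i cm-1. Of the stretching of the four forming and breaking bonds in the imaginary mode, N8-H8 makes up 61%, and of the stretching of the four forming and breaking bonds in the imaginary mode, N2-H8 makes up 37%. Along the path N8-H8 and N2-H8 change together.

Ring closure is the next question: the geometry has C6-C7 measuring 1.95 Å at the transition state, set beside C6-C7 measuring 1.46 Å at the product end of the path. The blind forecast of 2.05 Å for C6-C7 at the transition state was 0.10 Å too long, which counts as a hit. The departing hydrogen comes next, with N8-H8 measuring 1.02 Å at the reactant end of the path and N8-H8 measuring 1.42 Å at the transition state. The forecast of 1.35 Å for N8-H8 was 0.07 Å too short, which counts as a hit. Two other changing bonds complete the geometry, with N2-H8 measuring 1.19 Å and C3-C6 measuring 2.50 Å.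

Lengths alone leave open how far each bond has come, and bond orders speak to that. Charges are IAO charges and bond orders are Wiberg bond orders in the IAO basis, at B3LYP-D3(BJ)/def2-SVP. The two forming bonds have a bond order of 0.29 for C6-C7 at the transition state and a bond order of 0.55 for N2-H8. The two breaking bonds have a bond order of 0.30 for C3-C6 and a bond order of 0.35 for N8-H8. The pair that changes order has a bond order of 1.58 for C3-N8 and a bond order of 1.49 for C7-N2. C6-C7 has covered 30% of the way to its product bond order, and N2-H8 has covered 63% of the way to its product bond order. C3-C6 has covered 69% of the way to its product bond order, and N8-H8 has covered 66% of the way to its product bond order. On average the four forming and breaking bonds stand at 57% of their change in bond order, and the calculation adds a synchronicity of 0.84 at the transition state. The path runs in one stage. The blind forecast that the transition state would be late does not hold: the transition state is central.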